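`C[C@@H:3]1[C:8](=[O:4])[CH2:1][CH:5]=[C:7]1c1cccc(C(F)(F)F)c1`

The two bonds that have to break, C3-C8 and C1-C8, both end at the carbonyl carbon C8 in the reaction as drawn: `C[C@@H:3]1[C:8](=[O:4])[CH2:1][CH:5]=[C:7]1c1cccc(C(F)(F)F)c1>>C/[CH:3]=[C:7](\c1cccc(C(F)(F)F)c1)[CH:5]=[CH2:1].[C-:8]#[O+:4]`. The step drawn here, read from left to right, is a cheletropic loss of carbon monoxide from a cyclic ketone to a diene.

The reactant, `C[C@@H:3]1[C:8](=[O:4])[CH2:1][CH:5]=[C:7]1c1cccc(C(F)(F)F)c1`, is a five-membered carbocyclic ketone with one double bond in the ring. Its ring atoms run from C8, which carries O4 as the carbonyl oxygen, to the methylene carbon C1, on to the alkene carbons C5 and C7, and then to C3, which is bonded back to C8. C3 bears a hydrogen and a methyl group and is a stereocentre as drawn. C5 bears a hydrogen, and C7 bears a phenyl ring with a trifluoromethyl group meta to C7.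

Two molecules stand on the product side. One is the open-chain diene `[CH2:1]=[CH:5]/[C:7](=[CH:3]/C)c1cccc(C(F)(F)F)c1`, and the other is carbon monoxide, `[C-:8]#[O+:4]`, made up of C8 and O4, with a formal negative charge on C8 and a formal positive charge on O4. No bond forms between atoms that stood apart in the ketone. C3-C7 rises to a double bond, C5-C1 rises to a double bond, and C7-C5 drops to a single bond. C8-O4, double in the ketone, is drawn triple in carbon monoxide. The diene chain runs through C1, a terminal methylene, then C5 and C7, to C3. The stereocentre at C3 is gone, and the methyl group on C3 stands on the same side of C3-C7 as the aryl ring.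

Reaction energies are differences between the separate, relaxed molecules of the two sides; the energies are electronic, in the gas phase; one set of geometries, optimised at B3LYP-D3(BJ)/def2-SVP, serves both levels. This step's reaction energy is 26.9 kcal/mol at B3LYP/def2-SVP and 30.3 kcal/mol at B3LYP-D3(BJ)/def2-SVP, a shift of +3.4 kcal/mol. In this class, with 454 steps counted, shifts run from +2.7 kcal/mol to +4.2 kcal/mol in eight cases of ten, with a median of +3.7 kcal/mol; this step is among those counted and lies inside that span. For a further step of this class, the estimate of the reaction energy at B3LYP-D3(BJ)/def2-SVP is the value at B3LYP/def2-SVP plus 3.7 kcal/mol, usually to within 1.0 kcal/mol (how far that span reaches from its median); it is the shift's spread that the margin measures: how near either level comes to the true value is another matter. Applied to this step, the rule turns 26.9 kcal/mol into 30.6 kcal/mol (plus 3.7 kcal/mol); the value computed at B3LYP-D3(BJ)/def2-SVP is 30.3 kcal/mol, a gap of 0.3 kcal/mol, inside the margin.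

How often such an estimate holds was counted on some computed cases of the class; for further cases it may hold less often.

B3LYP-D3(BJ)/def2-SVP puts this step's reaction energy too high: on the same geometries ωB97M-V/def2-TZVP gives +25.0 kcal/mol.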